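`C[N+:9]([C-:4](C1OCCO1)[CH:2]=[CH2:3])=[CH2:6]>>C[N:9]1[C:4](C2OCCO2)=[CH:2][CH2:3][CH2:6]1`

`C[N+:9]([C-:4](c1ccccc1F)[CH:2]=[CH2:3])=[CH2:6]>>C[N:9]1[C:4](c2ccccc2F)=[CH:2][CH2:3][CH2:6]1`

One class holds both reactions shown: taken from left to right as drawn, either one is a 1,5-electrocyclisation of a C-vinyl azomethine ylide.

A single group separates the two structures: the 1,3-dioxolan-2-yl member carries a 1,3-dioxolan-2-yl ring on C4, where the 2-fluorophenyl member carries a 2-fluorophenyl ring. On the left-hand side of each reaction stands an open-chain ylide. N9 bears a formal positive charge and a double bond to the methylene carbon C6; C4, bonded to N9, bears a formal negative charge and also a vinyl group, in which C2 is double-bonded to the terminal carbon C3. On the right-hand side stands a neutral five-membered ring of N9, C4, C2, C3 and C6. For both reactions the right-hand side has one new bond, C6-C3, which closes this ring. N9-C6 drops to a single bond, C2-C3 drops to a single bond, and C4-C2 rises to a double bond. The formal charges on N9 and C4 are gone. On each side the changed group sits on C4, one end of C4-C2, and C2 separates C4 from C3, an end of the new bond.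

Both reaction energies are defined alike: the difference between the reactant and the product, each at its lowest located minimum, with the left-hand side subtracted; two reaction energies within 1.0 kcal/mol of each other are too close to call; otherwise the more negative one is named as the lower; structures are not part of the comparison: reactants and products are the gas-phase ones in both media; what is compared throughout is the electronic reaction energy at B3LYP-D3(BJ)/def2-SVP.

The 1,3-dioxolan-2-yl member has a reaction energy of -39.8 kcal/mol in the gas phase, the 2-fluorophenyl member one of -36.6 kcal/mol, so that the 1,3-dioxolan-2-yl member lies 3.2 kcal/mol lower.

In a conductor-like polarizable continuum model of acetonitrile the reaction energy of the 1,3-dioxolan-2-yl member is -36.2 kcal/mol and that of the 2-fluorophenyl member -35.7 kcal/mol: a difference of 0.5 kcal/mol, too close to call.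

The 2-fluorophenyl member's reaction energy less the 1,3-dioxolan-2-yl member's equals the energy of an exchange on paper, in which the 2-fluorophenyl member's reaction runs forwards and the 1,3-dioxolan-2-yl member's backwards.

The shifts from the gas phase to the conductor-like model of acetonitrile are +3.6 kcal/mol (the 1,3-dioxolan-2-yl member) and +0.9 kcal/mol (the 2-fluorophenyl member); the difference between the two changes by 2.7 kcal/mol, from +3.2 kcal/mol to +0.5 kcal/mol.

For this class the count runs over 122 pairs, which draw on 78 reactions: 0.7 kcal/mol is the median size of a difference's change, 1.8 kcal/mol that of a reaction energy's shift; in eight pairs out of ten the change is 1.5 kcal/mol or less; a lower member is named in the gas phase in 107 pairs; in the conductor-like model of acetonitrile that member stays lower in 93, gives way in 1, and the call is too close in 13; this pair is part of that count.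

If the pair is a new one of this class, no correction is applied: the difference in the gas phase is taken over in the conductor-like model of acetonitrile, and eight times out of ten that misses by 1.5 kcal/mol or less; in 93 of the 107 ranked pairs the lower member stays the same; the 0.7 kcal/mol of a difference compares with 1.8 kcal/mol for a reaction energy on its own: at least double; the 1.5 kcal/mol reflects how the differences scatter, not how accurate the continuum model is.

This pair: a change of 2.7 kcal/mol in the difference, outside the 1.5 kcal/mol that covers eight pairs in ten; and a ranking is possible in the gas phase (the 1,3-dioxolan-2-yl member lower) but not in the conductor-like model of acetonitrile.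

How often such an estimate holds was counted on some computed cases of the class; for further cases it may hold less often.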